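`CN(C)C(=O)[CH:4]=[N+:2]=[N-:6].C1COC([C:3]#[CH:1])O1`

The diazo carbon C4 carries one hydrogen and the dimethylamide group, and the chain N2 and N6 runs on from it. The partner is an alkyne: C1 bears one hydrogen, and C3 bears a cyclic acetal whose carbon holds two oxygens. The step as drawn is `CN(C)C(=O)[CH:4]=[N+:2]=[N-:6].C1COC([C:3]#[CH:1])O1>>CN(C)C(=O)[C@H:4]1[N:2]=[N:6][C:3](C2OCCO2)=[CH:1]1`. As drawn, from left to right, this step is a 1,3-dipolar cycloaddition of a diazo compound to an alkyne.

Which bonds must change? Two bonds form, C4-C1 and N6-C3. C4-N2 drops to a single bond, and C1-C3 drops to a double bond. The product holds a ring of five atoms.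

What height should the barrier have? The forecaster reasoned that conjugation with the amide left the diazo compound less reactive. The forecaster judged the alkyne a fairly ordinary partner, since its acetal was not conjugating. Both factors should point to a barrier above that of a better-matched alkyne.

What should the step release? The forecaster reasoned that the alkyne and the diazo linkage would give way to two single bonds and a ring with two double bonds, and that this would release energy.

So, the barrier itself. Unless something else is named, barriers are counted from the complex of the two partners and given in electronic energy, in the gas phase, at ωB97M-V/def2-TZVP//B3LYP-D3(BJ)/def2-SVP. For this saddle point the calculation gives a 22.7 kcal/mol barrier above the complex of the two partners, in electronic energy at ωB97M-V/def2-TZVP//B3LYP-D3(BJ)/def2-SVP in the gas phase. The blind forecast of 19.0 kcal/mol for the barrier in electronic energy above the complex of the two partners at ωB97M-V/def2-TZVP//B3LYP-D3(BJ)/def2-SVP in the gas phase was 3.7 kcal/mol too low.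

Does that figure stay put when the bare electronic energy gives way to other kinds of energy? Zero-point energy is the vibrational energy that a molecule keeps even at absolute zero. Counting it yields a 22.9 kcal/mol barrier above the complex of the two partners, in electronic energy with zero-point energy at ωB97M-V/def2-TZVP//B3LYP-D3(BJ)/def2-SVP in the gas phase. The next kind brings a 22.0 kcal/mol barrier above the complex of the two partners, in enthalpy at ωB97M-V/def2-TZVP//B3LYP-D3(BJ)/def2-SVP in the gas phase. Thermal terms and entropy terms then lead to a 23.6 kcal/mol barrier above the complex of the two partners, in free energy (harmonic, 1 atm) at ωB97M-V/def2-TZVP//B3LYP-D3(BJ)/def2-SVP in the gas phase. A change of standard state gives a 23.6 kcal/mol barrier above the complex of the two partners, in free energy (harmonic, 1 M) at ωB97M-V/def2-TZVP//B3LYP-D3(BJ)/def2-SVP in the gas phase. Treating the low modes differently gives a 23.6 kcal/mol barrier above the complex of the two partners, in free energy (low modes after Grimme, 1 atm) at ωB97M-V/def2-TZVP//B3LYP-D3(BJ)/def2-SVP in the gas phase. Both changes at once give a 23.6 kcal/mol barrier above the complex of the two partners, in free energy (low modes after Grimme, 1 M) at ωB97M-V/def2-TZVP//B3LYP-D3(BJ)/def2-SVP in the gas phase.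

What do other levels make of the same geometries? Level after level on the same structures (the saddle point and the minima on both sides, from B3LYP-D3(BJ)/def2-SVP), the barrier in electronic energy above the complex of the two partners in the gas phase reads 21.0 kcal/mol at B3LYP-D3(BJ)/def2-SVP, 22.0 kcal/mol at M06-2X/6-31G(d), 23.1 kcal/mol at ωB97X-D/def2-SVP, 24.4 kcal/mol at ωB97X-D/def2-TZVP and 22.7 kcal/mol at ωB97M-V/def2-TZVP.

Each of these can be set against the level that produced the geometries. Set against B3LYP-D3(BJ)/def2-SVP, M06-2X/6-31G(d)//B3LYP-D3(BJ)/def2-SVP moves the barrier, counted from the complex of the two partners, by 1.0 kcal/mol: the two values count as about the same; both barriers are in electronic energy in the gas phase. Next, set against B3LYP-D3(BJ)/def2-SVP, ωB97X-D/def2-SVP//B3LYP-D3(BJ)/def2-SVP raises the barrier, counted from the complex of the two partners, by 2.1 kcal/mol; both barriers are in electronic energy in the gas phase. Then, set against B3LYP-D3(BJ)/def2-SVP, ωB97X-D/def2-TZVP//B3LYP-D3(BJ)/def2-SVP raises the barrier, counted from the complex of the two partners, by 3.4 kcal/mol; both barriers are in electronic energy in the gas phase.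

Where does the step lead? The path ends with a -43.7 kcal/mol reaction energy between the minima at the two ends of the path, in electronic energy at B3LYP-D3(BJ)/def2-SVP in the gas phase. The step also shows a -48.3 kcal/mol reaction energy between the minima at the two ends of the path, in electronic energy at ωB97M-V/def2-TZVP//B3LYP-D3(BJ)/def2-SVP in the gas phase. The blind forecast of -42.0 kcal/mol for the reaction energy in electronic energy between the minima at the two ends of the path at ωB97M-V/def2-TZVP//B3LYP-D3(BJ)/def2-SVP in the gas phase was 6.3 kcal/mol too high.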